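The bonds that have to be made and broken are named by the atom labels of the reaction `COC(=O)[C:1]1=[C:5](c2ccc(F)cc2)[O:3][C:6](=[O:9])[C:7]1=[O:8]>>COC(=O)[C:1]([C:5](c1ccc(F)cc1)=[O:3])=[C:7]=[O:8].[C-:6]#[O+:9]`. As drawn, from left to right, this step is a loss of carbon monoxide from a furan-2,3-dione to an alpha-oxoketene.

The reactant is a five-membered ring of four carbons and one oxygen, with C1, C5, O3, C6 and C7 in that sequence around it. Between C1 and C5 the ring is drawn with a double bond. Outside the ring, C1 bears a methyl ester group and C5 bears a para-fluorophenyl group. The ring oxygen O3 links C5 to C6. C6 is a carbonyl carbon with O9 as its oxygen. C7 is another carbonyl carbon, with O8 as its oxygen, and it stands directly bonded to C6 on one side and to C1 on the other, which closes the ring.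

Two bonds break, O3-C6 and C6-C7. Both of them end at C6, and they are the two bonds that tie C6 to the ring. As drawn, no bond forms between atoms that were unbonded in the reactant, and the ring opens as C6 leaves with O9. In the carbon monoxide that departs, C6-O9 rises to a triple bond. In the open-chain product, O3-C5 rises to a double bond, which gives a ketone at C5 bearing the para-fluorophenyl group. C1-C5 drops to a single bond and C7-C1 rises to a double bond, and C7 now bears C1 and O8 alone. C1 carries the methyl ester group, the ketone carbon C5 and the ketene carbon C7.

Counted from the reactant at its lowest located minimum: electronic energies, gas phase, geometries from B3LYP-D3(BJ)/def2-SVP throughout. -3.3 kcal/mol: by so much this step's barrier moves from B3LYP-D3(BJ)/def2-SVP, 31.4 kcal/mol, to ωB97M-V/def2-TZVP, 28.1 kcal/mol. The 219 steps of its class computed alike show -0.5 kcal/mol in the median for that change, eight of ten between -2.4 kcal/mol and +0.3 kcal/mol: this step lies under the lower end of that span. Between B3LYP-D3(BJ)/def2-SVP and ωB97M-V/def2-TZVP the class's median move is small, -0.5 kcal/mol: on a next step of this class computed alike it is the allowance that counts: 1.9 kcal/mol around the barrier at B3LYP-D3(BJ)/def2-SVP with the median added, as in eight of ten or more of these steps. For this step the sum is 30.9 kcal/mol and the barrier at ωB97M-V/def2-TZVP 28.1 kcal/mol: 2.8 kcal/mol apart, outside the allowance.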